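Read as drawn, `C[SiH:8](C)[CH2:6]/[CH:9]=[CH:5]/c1ccc(Br)cc1>>C[SiH:8](C)[C@@H:5](c1ccc(Br)cc1)[CH:9]=[CH2:6]` places a silicon atom, Si8, on the methylene carbon C6, and Si8 carries two methyl groups and one hydrogen. C6 is joined to C9, and C9 is double-bonded to C5 in an alkene drawn E. C5 bears one hydrogen and a phenyl ring with a bromine atom para to the point of attachment, and C9 bears one hydrogen. The reactant is an aryl-substituted alkene with its silyl group on the methylene carbon next to the double bond. Si8 and C5 share no bond in this structure. In the reaction, silicon moves from one end of the three-carbon chain to the other: the Si8-C6 bond breaks and the Si8-C5 bond forms. In the same step, C9-C5 drops to a single bond and C6-C9 rises to a double bond. The product has a new terminal alkene, with C6 as its methylene end, and C5 is now a stereocentre bearing silicon, the bromophenyl ring, one hydrogen and C9.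

As drawn, this reaction is a 1,3-silyl shift of an allylsilane; a card (a summary in numbers, counted over reactions of one class) of that class is counted over 33 such reactions that we have computed ourselves; they all start from an (E)- or (Z)-3-substituted allylsilane with three hydrogens on silicon, an (E)-3-substituted allyldimethylsilane, or an (E)-crotylsilane with two hydrogens and an aryl or tert-butyl group on silicon. A barrier counts from the minimum at the reactant end of the path; all energies are electronic, at ωB97M-V/def2-TZVP//B3LYP-D3(BJ)/def2-SVP in the gas phase. 47.1 kcal/mol is the card's median barrier, and 45.4 kcal/mol to 49.9 kcal/mol holds eight of ten of its barriers. The card checks itself: one member is left out and estimated by the median of the rest, and so each in turn; the mean miss is 1.8 kcal/mol, and 76% of the members are met within two kcal/mol. Made without this reaction, the estimate is 47.0 kcal/mol. For this reaction the calculation gives a barrier of 47.4 kcal/mol. Against the card's middle eight tenths this barrier lies inside the span. The estimate missed by 0.4 kcal/mol, too low; that is smaller than the card's mean error of 1.8 kcal/mol. At the saddle point, Si8-C5 measures 2.29 Å to 2.40 Å in eight of ten of the card's reactions, 2.36 Å by the card's estimate and 2.39 Å in the calculation; Si8-C6 measures 2.33 Å to 2.49 Å in eight of ten of the card's reactions, 2.37 Å by the card's estimate and 2.49 Å in the calculation.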